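`C[C:8](=[O:1])[O:7][C@@H:2](c1ccc(C#N)cc1)[CH3:5]`

What sits on and next to the reacting atoms? C2 is a benzylic carbon: it bears one hydrogen, the methyl carbon C5, the ester oxygen O7 and a benzene ring with a cyano group para to C2. O7 links C2 to the carbonyl carbon C8, and C8 carries a methyl group and the carbonyl oxygen O1. Four different substituents make C2 a stereocentre.

What reaction is drawn? It is `C[C:8](=[O:1])[O:7][C@@H:2](c1ccc(C#N)cc1)[CH3:5]>>C[C:8]([OH:1])=[O:7].N#Cc1ccc([CH:2]=[CH2:5])cc1`. As drawn, from left to right, this step is an ester pyrolysis (syn elimination of an acid from a carboxylic or carbonic ester).

Which molecules are these? The reactant `CC(=O)O[C@H](C)c1ccc(C#N)cc1` is a neutral ester of acetic acid and a benzylic alcohol. The products are acetic acid, `CC(=O)O`, and para-cyanostyrene, `C=Cc1ccc(C#N)cc1`. No atom in any of the three carries a formal charge beyond those of the drawn cyano group, which has none.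

Which hydrogen takes part? C5 carries three hydrogens, and H5 is one of them. The other two stay on C5, and the hydrogen on C2 stays on C2. The benzene ring, the cyano group and the methyl group on C8 keep all their bonds.

Which bonds change? Two bonds break: H5-C5 breaks and C2-O7 breaks. One bond forms: H5-O1 forms. C5-C2 rises to a double bond, O7-C8 rises to a double bond, and C8-O1 drops to a single bond.

What is new in the products? The benzene ring now bears a vinyl group with a methylene end at C5, and the acid has a hydroxyl group of O1 and the former H5, with O7 as its carbonyl oxygen.

What shape do the reacting atoms take at the saddle point? There C5, H5, O1, C8, O7 and C2 form a ring of six atoms.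

Counted from the reactant at its lowest located minimum: electronic energies, gas phase, geometries from B3LYP-D3(BJ)/def2-SVP throughout. From M06-2X/def2-TZVP to ωB97M-V/def2-TZVP this step's barrier goes from 53.3 kcal/mol to 50.7 kcal/mol: by -2.6 kcal/mol. Eight of ten of the 95 steps of its class computed alike show a move between -2.8 kcal/mol and -1.7 kcal/mol, with a median of -2.4 kcal/mol: this step lies inside that span. For a next step of this class computed alike: add the class's median to the barrier at M06-2X/def2-TZVP and allow for 0.7 kcal/mol: in eight of ten or more of these steps the sum lay that near the barrier at ωB97M-V/def2-TZVP. On this step itself 53.3 kcal/mol with the median added gives 50.9 kcal/mol, 0.2 kcal/mol from the 50.7 kcal/mol at ωB97M-V/def2-TZVP: within that allowance; without the median added the miss is 2.6 kcal/mol; this step is one of the 95 steps counted.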